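The question is what exchanging the cyclopropyl group for an isopropyl group does to the step `C[N+:6](C)(C)[N-:7][C:8](=O)[CH:3]1CC1>>C[N:6](C)C.O=[C:8]=[N:7][CH:3]1CC1`. In `C[N+:6](C)(C)[N-:7][C:8](=O)[CH:3]1CC1` the carbonyl carbon C8 bears the cyclopropyl ring through the ring carbon C3 and is bonded to N7, which has the negative formal charge. N7 is joined to N6, which has the positive formal charge and three methyl groups. The other member, `C[CH:3](C)[C:8](=[O:1])[N-:7][N+:6](C)(C)C`, has an isopropyl group in that place, with C3 as its central carbon, and nothing else differs. The change thus sits on an atom that gains one bond and loses another: C3-N7 forms and C3-C8 breaks. N7-N6 breaks as well, trimethylamine leaves, and C8-N7 rises to a double bond.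

The forecaster reasoned that C3 would carry partial positive charge while bridging C8 and N7. The forecaster expected the outcome to depend on how well each group would tolerate that charge. It mistakenly thought the ring bonds of cyclopropyl would donate into the electron-poor centre more strongly than the methyl groups of isopropyl could; such donation stabilises a positive charge next to the ring, whereas C3 is itself a ring carbon and bears that charge poorly. The forecaster concluded that the cyclopropyl member would have the lower barrier. It expected the gap to be modest because the positive charge would be partial and spread over the leaving amine too.

What follows is electronic energy at ωB97M-V/def2-TZVP on geometries from B3LYP-D3(BJ)/def2-SVP in the gas phase wherever nothing else is named, with each barrier counted from the reactant at its lowest located minimum. Concerning the order of the two members, the blind forecast that the cyclopropyl member would have the lower barrier does not hold: the barrier in electronic energy above the reactant at its lowest located minimum at ωB97M-V/def2-TZVP//B3LYP-D3(BJ)/def2-SVP in the gas phase for the isopropyl member, 35.3 kcal/mol, is lower than that for the cyclopropyl member, 40.6 kcal/mol. The blind forecast of 2.0 kcal/mol for the gap by which the cyclopropyl member would lie below the other, both barriers taken in electronic energy above the reactant at its lowest located minimum at ωB97M-V/def2-TZVP//B3LYP-D3(BJ)/def2-SVP in the gas phase, came out 7.3 kcal/mol too large. Going from one member to the other, the barrier in electronic energy above the reactant at its lowest located minimum at ωB97M-V/def2-TZVP//B3LYP-D3(BJ)/def2-SVP in the gas phase of the cyclopropyl member lies 5.3 kcal/mol above that of the isopropyl member. For comparison, the barrier in electronic energy above the reactant at its lowest located minimum at B3LYP-D3(BJ)/def2-SVP in the gas phase for the isopropyl member, 30.6 kcal/mol, is lower than that for the cyclopropyl member, 37.0 kcal/mol.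

The transition states come next, read bond by bond. The bond orders are of Wiberg's kind, in the IAO basis and the charges are IAO charges, at B3LYP-D3(BJ)/def2-SVP. The transition state is central in both members. The exchanged group is attached to C8 through C3-C8, the bond to ask about next. The share of its change in bond order that C3-C8 has made at the transition state of the isopropyl member, 49%, is larger than that at the transition state of the cyclopropyl member, 43%. N7-N6 is then set against the two bonds at C3 in each member. At the transition state of the cyclopropyl member, C3-C8 is less advanced than N7-N6, and at the transition state of the cyclopropyl member, C3-N7 is less advanced than N7-N6. Turning to the isopropyl member, at the transition state of the isopropyl member, C3-C8 is less advanced than N7-N6, and N7-N6 is further along than C3-N7 at the transition state of the isopropyl member. The two members are about the same in the share of its change in bond order that C3-N7 has made, the share of its change in bond order that N7-N6 has made, the charge on C8, the charge on N7 and the charge on N6, all at the transition state. At the end of the step, the reaction energy in electronic energy between the separate, relaxed molecules of the two sides at ωB97M-V/def2-TZVP//B3LYP-D3(BJ)/def2-SVP in the gas phase for the cyclopropyl member, -11.6 kcal/mol, is higher than that for the isopropyl member, -16.6 kcal/mol. At C3 itself, the charge on C3 at the transition state of the isopropyl member, -0.04 e, is more positive than that at the transition state of the cyclopropyl member, -0.09 e. Both charges are negative, so by this measure the forecast that C3 would carry partial positive charge does not hold. Does the charge on C3 at the transition state go along with the barrier in this pair?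

In this pair the lower barrier in electronic energy above the reactant at its lowest located minimum at ωB97M-V/def2-TZVP//B3LYP-D3(BJ)/def2-SVP in the gas phase goes with the less negative charge on C3 at the transition state.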